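`CC(C)(C)[N+:8](=[CH2:9])[O-:1].Cl[C:2]#[CH:4]>>CC(C)(C)[N:8]1[CH2:9][CH:4]=[C:2](Cl)[O:1]1`

`CC(C)(C)[N+:8](=[CH2:9])[O-:1].C[C:2]#[CH:4]>>CC(C)(C)[N:8]1[CH2:9][CH:4]=[C:2](C)[O:1]1`

The pair shown is made of two reactions of a single class: from left to right as drawn, a 1,3-dipolar cycloaddition of a nitrone to an alkyne each time.

The chloro member and the methyl member start from one and the same nitrone, `[CH2:9]=[N+:8]([O-:1])C(C)(C)C`: N8 carries the positive charge and a tert-butyl group, and it is double-bonded to the methylene carbon C9 and single-bonded to O1, which carries the negative charge. Its partner on the left-hand side is an alkyne, `[CH:4]#[C:2]Cl` in the chloro member and `[CH:4]#[C:2]C` in the methyl member, with a triple bond between C4 and C2. On the right-hand side each member has a single molecule, `CC(C)(C)[N:8]1[CH2:9][CH:4]=[C:2](Cl)[O:1]1` and `C[C:2]1=[CH:4][CH2:9][N:8](C(C)(C)C)[O:1]1`: a ring of five atoms, O1, C2, C4, C9 and N8, with no formal charges left. Two bonds form in both members, C9-C4 and O1-C2. C9-N8 drops to a single bond. C4-C2 is a double bond on the right-hand side, and the triple bond of the left-hand side is gone. The one group that is changed is the one on C2: a chlorine atom in the chloro member, a methyl group in the methyl member. On each side the group sits directly on C2, an atom whose bonds change: at one end of the triple bond on the left-hand side, and on a ring carbon bonded to O1 and C4 on the right-hand side.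

The same structures, those optimised at B3LYP-D3(BJ)/def2-SVP, are used at both levels; the four reaction energies are electronic energies, computed for the gas phase; lower means further towards the negative; at 1.0 kcal/mol or less apart, two reaction energies are too close to call; right-hand side less left-hand side, taken between the separate, relaxed molecules of the two sides: that is either member's reaction energy.

The reaction energies at B3LYP/def2-SVP are -48.0 kcal/mol (the chloro member) and -43.9 kcal/mol (the methyl member); the chloro member's reaction energy is the lower of the two, by 4.1 kcal/mol.

At B3LYP-D3(BJ)/def2-SVP the chloro member shows a reaction energy of -54.0 kcal/mol, the methyl member one of -49.6 kcal/mol: the chloro member is lower in reaction energy by 4.4 kcal/mol.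

On paper, the methyl member's reaction forwards and the chloro member's backwards add up to an exchange, whose energy is the methyl member's reaction energy less the chloro member's.

Putting B3LYP-D3(BJ)/def2-SVP in place of B3LYP/def2-SVP shifts the chloro member's reaction energy by -6.0 kcal/mol and the methyl member's by -5.7 kcal/mol; the difference reads +4.1 kcal/mol at B3LYP/def2-SVP and +4.4 kcal/mol at B3LYP-D3(BJ)/def2-SVP and so changes by 0.3 kcal/mol.

From 307 reactions of this class 301 pairs were formed and counted: by size, reaction energies shift by 6.6 kcal/mol in the median and differences change by 0.6 kcal/mol; eight in ten differences change by no more than 1.3 kcal/mol; a lower member can be named at B3LYP/def2-SVP in 211 pairs: at B3LYP-D3(BJ)/def2-SVP the same member is lower in 178, the other in none, and the call is too close in 33; this pair was itself counted.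

If a further pair from the class is to be judged, the difference at B3LYP-D3(BJ)/def2-SVP can be put equal to the one at B3LYP/def2-SVP, a rule that is off by 1.3 kcal/mol or less eight times out of ten; in 178 of the 211 ranked pairs the lower member stays the same; one reaction energy alone shifts by 6.6 kcal/mol in the median, at least double the 0.6 kcal/mol of a difference; agreement between the two settings is counted; the accuracy of either level is a separate matter.

For this pair the rule is off by 0.3 kcal/mol, a miss within the 1.3 kcal/mol that covers eight pairs in ten; the chloro member stays the lower member, at B3LYP/def2-SVP and at B3LYP-D3(BJ)/def2-SVP.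

How often such an estimate holds was counted on some computed cases of the class; for further cases it may hold less often.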